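`C1C[C:8](=[O+:4][O-:6])C1.COc1cccc([SH:1])c1`

Two bonds have to be made, C8-S1 and O6-H1, and one has to be broken, S1-H1. As drawn, the job looks like this: `C1C[C:8](=[O+:4][O-:6])C1.COc1cccc([SH:1])c1>>COc1cccc([S:1][C:8]2([O:4][OH:6])CCC2)c1`. As drawn, from left to right, this step is an addition of the S-H bond of a single thiol molecule across a carbonyl oxide, computed in the gas phase.

Take the left partner. Its ring holds four carbon atoms. One of them, C8, is double-bonded to O4. O4 carries a positive formal charge and is bonded to O6, which carries a negative formal charge. The other partner is a benzene ring with a methoxy group and a thiol group meta to each other, and in that thiol group S1 holds H1.

Now the right side of the drawing. C8 stays in the ring and carries both S1 and O4, O4 stays bonded to O6, and O6 holds the former H1. C8-O4 drops to a single bond. Both formal charges are gone. So H1 has to move from S1 to O6, and S1 has to find a place on C8. Nothing is lost along the way: every atom of both partners ends up in the one molecule on the right.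

That much the drawing tells. The rest needs the calculation. Unless something else is named, an energy here is an electronic energy at B3LYP-D3(BJ)/def2-SVP in the gas phase and a barrier is counted from the complex of the two partners. Bond orders are Wiberg bond orders in the IAO basis. The path runs in one stage.

Where on the path does the transition state lie? The transition state comes at 20% of the stretch of the path in which the bonds change. Is that early or late? Early or late is judged here by the bond orders: on average the three forming and breaking bonds have come 20% of their way at the transition state (early under 40%, late over 60%), which makes it early; the place on the way, in per cent of the stretch, is a second measure. How do C8-S1, O6-H1 and S1-H1 compare at that saddle point? C8-S1, O6-H1 and S1-H1 are about equally far along at the transition state. And how high is the climb to it? The climb comes out as a 1.2 kcal/mol barrier at B3LYP-D3(BJ)/def2-SVP in the gas phase, in electronic energy, above the complex of the two partners. Beside it stands a 3.6 kcal/mol barrier at ωB97M-V/def2-TZVP//B3LYP-D3(BJ)/def2-SVP in the gas phase, in electronic energy, above the complex of the two partners.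

Now look at H1 with its neighbours S1 and O6, and keep C8 in view. 25% into the stretch of the path in which the bonds change, the electronic energy at B3LYP-D3(BJ)/def2-SVP in the gas phase stands at 0.7 kcal/mol above the complex of the two partners; C8-S1 is 2.74 Å long (bond order 0.26), O6-H1 is 1.33 Å long (0.37), S1-H1 is 1.59 Å long (0.58).

Do the bonds change together or one after the other? Along the path O6-H1 and S1-H1 change together. For the two bonds at H1, O6-H1 has made half of its change by 27% of the stretch of the path in which the bonds change, and S1-H1 has made half of its change by 28% of that stretch. On the bond to C8, C8-S1 has made half of its change by 40% of that stretch.

Stay with the same atoms, S1, H1, O6 and C8, and move on along the path. 97% into the stretch of the path in which the bonds change, the electronic energy at B3LYP-D3(BJ)/def2-SVP in the gas phase stands at 27.2 kcal/mol below the complex of the two partners; C8-S1 is 2.00 Å long (bond order 0.86), O6-H1 is 0.99 Å long (0.79), S1-H1 is 2.29 Å long (0.08).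

The path goes on beyond the point at 97% of that stretch: the energy there is still 4.5 kcal/mol above the minimum at the product end of the path. The step has a -31.7 kcal/mol reaction energy at B3LYP-D3(BJ)/def2-SVP in the gas phase, in electronic energy, between the minima at the two ends of the path.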